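The question is how the step `C[c:8]1[n:2][n:10][cH:11][n:1][n:5]1.FC(F)(F)C(F)(F)[CH:7]=[CH2:4]>>C[C@@:8]12[N:2]=[N:10][C@@H:11]([N:1]=[N:5]1)[CH2:4][C@H:7]2C(F)(F)C(F)(F)F` runs from its reactant end to its product end, and how high its barrier stands.

C8-C7 and C11-C4 have to be made, and on the breaking side the drawn changes are changes of order. The bond orders are of Wiberg's kind, in the IAO basis. In the alkene, C7-C4 drops to a single bond. In the ring, C8-N5, C8-N2, N1-C11 and N10-C11 drop to single bonds, while N5-N1 and N2-N10 rise to double bonds. The step drawn here, read from left to right, is a Diels-Alder reaction of an azine with an alkene.

The ring of `C[c:8]1[n:2][n:10][cH:11][n:1][n:5]1` has six members, four nitrogen atoms and two carbon atoms. C8 carries the methyl group, C11 carries a hydrogen, and the two stand opposite each other across the ring. In `[CH2:4]=[CH:7]C(F)(F)C(F)(F)F`, C7 carries the pentafluoroethyl group and C4 is the methylene end. C8 joins C7 and C11 joins C4, so a two-carbon bridge closes across the ring. The result is `C[C@:8]12[N:2]=[N:10][C@H:11]([CH2:4][C@H:7]1C(F)(F)C(F)(F)F)[N:1]=[N:5]2`, in which three bridges link C8 and C11: N2 with N10, N5 with N1, and C7 with C4. Each of C8 and C11 then has four single bonds.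

What follows is electronic energy at B3LYP-D3(BJ)/def2-SVP in the gas phase wherever nothing else is named, with each barrier counted from the complex of the two partners.

Take the atoms of the new bonds, C8 with C7 and C11 with C4. 3% into the stretch of the path in which the bonds change, the electronic energy at B3LYP-D3(BJ)/def2-SVP in the gas phase stands at 8.4 kcal/mol above the complex of the two partners; C8-C7 is 2.68 Å long (bond order 0.05), C11-C4 is 2.58 Å long (0.06).

Where does the transition state lie? The transition state comes at 52% of the stretch of the path in which the bonds change.

How high does the path stand there? The calculation gives an 18.2 kcal/mol barrier in electronic energy above the complex of the two partners at B3LYP-D3(BJ)/def2-SVP in the gas phase. Beside it stands a 21.4 kcal/mol barrier in electronic energy above the complex of the two partners at ωB97M-V/def2-TZVP//B3LYP-D3(BJ)/def2-SVP in the gas phase.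

How far have the forming bonds come at that point? The two forming bonds have made 39% of their change in bond order at the transition state, on average: by that measure (under 40% early, over 60% late) it is early; where it lies on the way, in per cent of the stretch, is another measure. Along the path the bonds change in one stage.

Now look again at C8-C7 and C11-C4. 73% into the stretch of the path in which the bonds change, the electronic energy at B3LYP-D3(BJ)/def2-SVP in the gas phase stands at 11.4 kcal/mol above the complex of the two partners; C8-C7 is 2.07 Å long (bond order 0.59), C11-C4 is 1.81 Å long (0.72).

The point at 73% of that stretch is not the path's end: its energy stands 26.7 kcal/mol above the minimum at the product end of the path. The step carries a -15.3 kcal/mol reaction energy in electronic energy between the minima at the two ends of the path at B3LYP-D3(BJ)/def2-SVP in the gas phase.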